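What sits at the reacting atoms, as drawn? In `[CH2:4]=[C:5](C)C(=O)CC`, C4 is a bare methylene end, while C5 bears a methyl group and the ketone group. The other molecule, `[N-:2]=[N+:1]=[O:8]`, is a chain of three atoms: N2 carries the formal negative charge, N1 the formal positive charge, and O8 stands at the far end with no formal charge. Each end of that chain can reach either alkene carbon, and the drawing leaves both ways open.

One way is `[N-:2]=[N+:1]=[O:8].CCC(=O)[C:5](C)=[CH2:4]>>CCC(=O)[C@@:5]1(C)[N:2]=[N:1][O:8][CH2:4]1`, the substituted carbon at nitrogen path: O8-C4 forms and N2-C5 forms. The other way is `[N-:2]=[N+:1]=[O:8].CCC(=O)[C:5](C)=[CH2:4]>>CCC(=O)[C@:5]1(C)[O:8][N:1]=[N:2][CH2:4]1`, the substituted carbon at oxygen path: O8-C5 forms and N2-C4 forms. Each product holds a ring of five atoms, and on each path C4-C5 drops to a single bond and O8-N1 drops to a single bond.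

What could be argued from the structures alone? The forecaster reasoned, probably mistakenly, that N2 would be the nucleophilic end of the dipole and O8 the electrophilic end; in nitrous oxide the oxygen is usually taken as the nucleophilic end and the terminal nitrogen as the electrophilic one. It reasoned that the ketone would make the alkene the electron-poor partner, with the largest coefficient of its empty orbital on C4. The forecaster expected that N2 would therefore bond to C4 and O8 to C5. It also thought that the oxygen end would be placed at C5, with its methyl and ketone groups, at a cost below that of the nitrogen end. The forecaster judged that the substituted carbon at oxygen path would have the lower barrier.

Now the heights. Unless something else is named, barriers are counted from the separated molecules and given in electronic energy, in the gas phase, at ωB97M-V/def2-TZVP//B3LYP-D3(BJ)/def2-SVP. On the two barriers, the blind forecast that the substituted carbon at oxygen path would have the lower barrier does not hold: the barrier in electronic energy above the separated molecules at ωB97M-V/def2-TZVP//B3LYP-D3(BJ)/def2-SVP in the gas phase on the substituted carbon at nitrogen path, 28.8 kcal/mol, and that on the substituted carbon at oxygen path, 28.4 kcal/mol, are about the same.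

Two heights say nothing yet about what each saddle point looks like. In each transition state the reacting atoms form a ring of five atoms, and the carbonyl group is s-cis. How far have the new bonds come? A scale is needed first: the bond orders are of Wiberg's kind, in the IAO basis, at B3LYP-D3(BJ)/def2-SVP. Take the substituted carbon at nitrogen path: O8-C4 has made 42% of its change in bond order at the transition state of the substituted carbon at nitrogen path, and N2-C5 has made 40% of its change in bond order. Then the rival saddle point: O8-C5 has made 29% of its change in bond order at the transition state of the substituted carbon at oxygen path, and N2-C4 has made 49% of its change in bond order.

Can the two heights be told apart at all? The barrier in electronic energy above the separated molecules at ωB97M-V/def2-TZVP//B3LYP-D3(BJ)/def2-SVP in the gas phase of the substituted carbon at oxygen path and that of the substituted carbon at nitrogen path lie 0.4 kcal/mol apart, which counts as about the same. The substituted carbon at oxygen path and the substituted carbon at nitrogen path lie too close to name a winner.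

What, then, sets the two transition states apart? Overall progress is the obvious thing to check: the mean share of their change in bond order that the two forming bonds have made at the transition state of the substituted carbon at nitrogen path, 41%, and that at the transition state of the substituted carbon at oxygen path, 39%, are about the same. Where does each one stand on its own path? The transition state of the substituted carbon at nitrogen path is central, and the transition state of the substituted carbon at oxygen path is early.

How evenly do the two new bonds advance? The synchronicity at the transition state of the substituted carbon at nitrogen path, 0.98, is larger than that at the transition state of the substituted carbon at oxygen path, 0.75. On the rival path the two bonds can be named in order: N2-C4 is further along than O8-C5 at the transition state of the substituted carbon at oxygen path.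

And what of the far end of each path, the two ring products? The reaction energy in electronic energy between the separate, relaxed molecules of the two sides at ωB97M-V/def2-TZVP//B3LYP-D3(BJ)/def2-SVP in the gas phase on the substituted carbon at nitrogen path, -9.8 kcal/mol, is higher than that on the substituted carbon at oxygen path, -11.7 kcal/mol.

Is there a second estimate of the two barriers to set beside the first? The barrier in electronic energy above the separated molecules at B3LYP-D3(BJ)/def2-SVP in the gas phase on the substituted carbon at oxygen path, 22.4 kcal/mol, is lower than that on the substituted carbon at nitrogen path, 23.7 kcal/mol.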